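`CC(=O)OC[C:4](=[O:2])[Si:9](C)(C)C`

Si9-O2 forms and Si9-C4 breaks in the reaction as drawn: `CC(=O)OC[C:4](=[O:2])[Si:9](C)(C)C>>CC(=O)OC[C:4][O:2][Si:9](C)(C)C`. The step drawn here, read from left to right, is a 1,2-shift of silicon from carbon to oxygen in an acylsilane. The reactant is `CC(=O)OC[C:4](=[O:2])[Si:9](C)(C)C`, an open chain with two carbonyl groups. One carbonyl group belongs to an acetate ester, whose single-bonded oxygen is joined to a methylene carbon. That methylene carbon is joined to C4, the carbon of the second carbonyl group. C4 has three neighbours: the methylene carbon, O2 through a double bond, and Si9 through a single bond. O2 has C4 as its sole neighbour. Si9 carries three methyl groups, and C4 is its fourth substituent, which makes the silicon a trimethylsilyl group attached directly to the carbonyl carbon. No atom in the drawing bears a formal charge. Three bonds change in this step, and all of them lie among the labelled atoms C4, O2 and Si9. Si9-C4 breaks, Si9-O2 forms, and C4-O2 drops to a single bond. The acetate ester, the methylene carbon and the three methyl groups stand unchanged on both sides of the arrow, and the two species are isomers. The product is `CC(=O)OC[C:4][O:2][Si:9](C)(C)C`, a siloxycarbene: O2 now bears both C4 and Si9, Si9 bears O2 and its three methyl groups, and C4 is a neutral carbene carbon with two neighbours, the methylene carbon and O2. B3LYP-D3(BJ)/def2-SVP, gas phase, for energies, geometries and harmonic frequencies alike; in this class one molecule passes through the saddle point, and both barriers count from the reactant at its lowest located minimum. The energy that vibrations keep at absolute zero, the zero-point energy, differs between starting point and saddle point: that difference is added. In electronic energy 37.4 kcal/mol, with zero-point energy 36.3 kcal/mol: this reaction's correction comes to -1.1 kcal/mol. Over 81 counted reactions of the class: a median of -0.7 kcal/mol, -1.1 kcal/mol to -0.4 kcal/mol for four in five. What to try on a further reaction of the class: take off 0.7 kcal/mol, allow a margin of 0.4 kcal/mol; at least four cases in five stayed inside that. For this reaction the median correction gives 36.7 kcal/mol, the computed barrier 36.3 kcal/mol: a gap of 0.4 kcal/mol, inside the margin.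

How often such an estimate holds was counted on some computed cases of the class; for further cases it may hold less often.

This step's electronic barrier is better taken from ωB97M-V/def2-TZVP, which on the same geometries gives 30.4 kcal/mol.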